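`CO[C:8]([CH:1]=[CH2:4])=[CH2:2].FC(F)[CH:9]=[O:6]`

One group separates the two reactions: the substituent on C9 of the aldehyde, difluoromethyl in one member and 2-chlorophenyl in the other. The difluoromethyl member is drawn as `CO[C:8]([CH:1]=[CH2:4])=[CH2:2].FC(F)[CH:9]=[O:6]>>CO[C:8]1=[CH:1][CH2:4][O:6][C@@H:9](C(F)F)[CH2:2]1`, the 2-chlorophenyl member as `CO[C:8]([CH:1]=[CH2:4])=[CH2:2].Clc1ccccc1[CH:9]=[O:6]>>CO[C:8]1=[CH:1][CH2:4][O:6][C@@H:9](c2ccccc2Cl)[CH2:2]1`. Both take up the diene `[CH2:4]=[CH:1][C:8](=[CH2:2])OC`, and in each, two bonds form, C2-C9 and C4-O6, closing a six-membered ring. Along the way C9-O6 drops to a single bond, C2-C8 drops to a single bond, C1-C4 drops to a single bond and C8-C1 rises to a double bond. The varied group stands directly on C9, an atom that gains a bond.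

How high is the barrier with each group? At each transition state, how do the two new bonds stand to one another? Where does each step end?

The barrier comes next. Unless something else is named, an energy here is an electronic energy at ωB97M-V/def2-TZVP on geometries from B3LYP-D3(BJ)/def2-SVP in the gas phase and a barrier is counted from the separated molecules. In the calculation, going from the 2-chlorophenyl member to the difluoromethyl member lowers the barrier in electronic energy above the separated molecules at ωB97M-V/def2-TZVP//B3LYP-D3(BJ)/def2-SVP in the gas phase by 6.1 kcal/mol, from 22.2 kcal/mol to 16.1 kcal/mol.

The transition state of each member is exo, with the reacting atoms in a ring of six. Charges are IAO charges and bond orders are Wiberg bond orders in the IAO basis, at B3LYP-D3(BJ)/def2-SVP. The change sits on C9. The bond to ask about next is C2-C9, set against C4-O6. Has C2-C9 come further than C4-O6 in the difluoromethyl member, and in the 2-chlorophenyl member? The optimised structures settle this for each in turn: at the transition state of the difluoromethyl member, C2-C9 is further along than C4-O6. Turning to the other member, C2-C9 is further along than C4-O6 at the transition state of the 2-chlorophenyl member.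

How evenly do the bonds change in the two members? The synchronicity at the transition state of the 2-chlorophenyl member, 0.79, is larger than that at the transition state of the difluoromethyl member, 0.60. Across the pair, the two members are about the same in the mean share of their change in bond order that the two forming bonds have made, the charge on C2 and the charge on C9, all at the transition state. What charge sits on C4 and O6, the atoms of the other new bond? The charge on C4 at the transition state of the difluoromethyl member, -0.15 e, is more negative than that at the transition state of the 2-chlorophenyl member, -0.12 e, and the charge on O6 at the transition state of the 2-chlorophenyl member, -0.48 e, is more positive than that at the transition state of the difluoromethyl member, -0.51 e.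

Each step ends at its own ring: `COC1=CCO[C@@H](C(F)F)C1` for the difluoromethyl member, `COC1=CCO[C@@H](c2ccccc2Cl)C1` for the 2-chlorophenyl member. Between these ends and the starting molecules, the reaction energy in electronic energy between the separate, relaxed molecules of the two sides at ωB97M-V/def2-TZVP//B3LYP-D3(BJ)/def2-SVP in the gas phase for the difluoromethyl member, -34.4 kcal/mol, is lower than that for the 2-chlorophenyl member, -27.1 kcal/mol. A second pair of barriers belongs beside the first: the barrier in electronic energy above the separated molecules at B3LYP-D3(BJ)/def2-SVP in the gas phase for the 2-chlorophenyl member, 17.3 kcal/mol, is higher than that for the difluoromethyl member, 10.0 kcal/mol.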